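`CC(C)(C)/[CH:2]=[CH:5]\[CH2:8][N:6]=[N+:9]=[N-:1]>>CC(C)(C)[C@H:2]([CH:5]=[CH2:8])[N:1]=[N+:9]=[N-:6]`

`COC(=O)c1ccc(/[CH:2]=[CH:5]\[CH2:8][N:6]=[N+:9]=[N-:1])cc1>>COC(=O)c1ccc([C@H:2]([CH:5]=[CH2:8])[N:1]=[N+:9]=[N-:6])cc1`

Taken from left to right as drawn, the one reaction is a [3,3]-sigmatropic shift of an allylic azide (Winstein rearrangement) and so is the other.

Both members share the same chain of six atoms, C2, C5, C8, N6, N9 and N1, and the same changes of bonds. On the left-hand side, C2 and C5 are joined by a double bond, C8 is a methylene carbon, and the azide group is bonded to C8 through N6, with N9 as its central nitrogen and N1 as its terminal one. The right-hand side has one bond that the left-hand side lacks, N1-C2, and N6-C8 is gone. C5-C2 drops to a single bond and C8-C5 rises to a double bond, and C8 becomes the terminal methylene of a vinyl group on C2. In the azide group of the right-hand side, N1 is the nitrogen bonded to carbon and N6 is the terminal one. Each right-hand side is an isomer of its left-hand side. The one group that is changed is the substituent on C2: a tert-butyl group in the tert-butyl member, a 4-(methoxycarbonyl)phenyl group in the 4-(methoxycarbonyl)phenyl member. On both sides of each reaction this group is bonded directly to C2, an atom whose bonds change. On the left-hand side C2 is a carbon of the double bond; on the right-hand side it carries hydrogen, C5, N1 and the changed group, and is drawn as a stereocentre. In the 4-(methoxycarbonyl)phenyl group, the ester group stands on the ring carbon opposite the one bonded to C2.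

Lower means more negative or less positive, and a lower member is named only where the two differ by more than 1.0 kcal/mol; in the solvent model no structure is relaxed again: reactants and products stand as optimised in the gas phase; one definition serves both members: right-hand side less left-hand side, taken between the reactant and the product, each at its lowest located minimum; what is compared throughout is the electronic reaction energy at B3LYP-D3(BJ)/def2-SVP. In the gas phase the reaction energy of the tert-butyl member is -3.2 kcal/mol and that of the 4-(methoxycarbonyl)phenyl member 3.1 kcal/mol; the two differ by 6.3 kcal/mol, with the tert-butyl member the lower. The tert-butyl member's reaction energy in a conductor-like polarizable continuum model of toluene amounts to -3.0 kcal/mol, the 4-(methoxycarbonyl)phenyl member's to 3.1 kcal/mol: the tert-butyl member is lower in reaction energy by 6.1 kcal/mol. On paper, the 4-(methoxycarbonyl)phenyl member's reaction forwards and the tert-butyl member's backwards add up to an exchange, whose energy is the 4-(methoxycarbonyl)phenyl member's reaction energy less the tert-butyl member's. The tert-butyl member's reaction energy shifts by +0.2 kcal/mol between the gas phase and the conductor-like model of toluene; the 4-(methoxycarbonyl)phenyl member's shifts by 0.0 kcal/mol; with its sign, the difference is +6.3 kcal/mol before and +6.1 kcal/mol after the change, 0.2 kcal/mol apart. For 71 pairs from 50 reactions of the class, one reaction energy shifts by 0.4 kcal/mol and a pair's difference by 0.4 kcal/mol (median sizes); in eight pairs out of ten the difference changes by 0.8 kcal/mol at most; for the 51 pairs that can be ranked in the gas phase, the ranking in the conductor-like model of toluene is the same in 49, reversed in none and too close to call in 2; this pair is part of that count. For one more pair from the class, no correction is applied: the difference in the gas phase is taken over in the conductor-like model of toluene, and eight times out of ten that misses by 0.8 kcal/mol or less; the ranking is kept in 49 of 51 ranked pairs; in this class one reaction energy alone shifts no more than a difference changes: 0.4 kcal/mol against 0.4 kcal/mol in the median; the accuracy of the continuum model is not what these counts test. Carried over unchanged, this pair's difference would be off by 0.2 kcal/mol, within the 0.8 kcal/mol allowed; in the gas phase as in the conductor-like model of toluene, the lower reaction energy belongs to the tert-butyl member.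

How often such an estimate holds was counted on some computed cases of the class; for further cases it may hold less often.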